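Note to self: start from the drawing, `C[C:6](=O)[C:2]1(CC#N)[CH:9]=[CH:4][CH:5]=[CH:1]1>>C[C:6](=O)[C@H:9]1[C:2](CC#N)=[CH:1][CH:5]=[CH:4]1`. On the left, C2 is the saturated ring carbon and carries two groups: the acetyl group, bound through its carbonyl carbon C6, and a cyanomethyl group. Its ring neighbours are C9 and C1, each a diene terminus. C9 is double-bonded to C4, C1 is double-bonded to C5, and C4 and C5 are joined by a single bond. Both sides have a five-membered carbon ring. On the right, the acetyl group sits on C9, which now bears a hydrogen and is saturated, and C2 keeps only the cyanomethyl group.

So C6-C2 breaks and C6-C9 forms. C2-C1 rises to a double bond, and C4-C5 rises to a double bond. C9-C4 drops to a single bond, and C5-C1 drops to a single bond.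

The step drawn here, read from left to right, is a [1,5]-sigmatropic shift of an acyl group around a cyclopentadiene ring.

The forecaster reasoned that the carbonyl pi system and the oxygen lone pairs could interact with the ring pi system in a bridged arrangement. It expected the migrating carbon to avoid being a bare centre, and it expected an acyl group to move much more cheaply than an alkyl group. The forecaster argued that the two bonds would change together in one bridged transition state, so neither should clearly lead. The transition state should sit near the middle of the path. The forecaster expected one stage through a single saddle, with no intermediate.

Now along the path. For everything below, here the level is B3LYP-D3(BJ)/def2-SVP in the gas phase, energies are told in electronic energy and a barrier is measured from the minimum at the reactant end of the path, save where something else is named. Also, by bond order is meant the Wiberg bond order in the IAO basis.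

Start with C6 and its two ring partners, C2 and C9: 24% into the stretch of the path in which the bonds change, the electronic energy at B3LYP-D3(BJ)/def2-SVP in the gas phase stands at 10.1 kcal/mol above the minimum at the reactant end of the path; C6-C9 is 2.15 Å long (bond order 0.13), C6-C2 is 1.66 Å long (0.78).

Where does the transition state lie? The transition state comes at 50% of the stretch of the path in which the bonds change. The bonds to look at there are C6-C9 and C6-C2: 50% into the stretch of the path in which the bonds change, the electronic energy at B3LYP-D3(BJ)/def2-SVP in the gas phase stands at 19.4 kcal/mol above the minimum at the reactant end of the path; C6-C9 is 1.92 Å long (bond order 0.42), C6-C2 is 1.93 Å long (0.41).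

How far have the bond changes come at that saddle? The blind forecast that the transition state would be central holds: judged by how far the bond changes have come at the transition state, 50% on average (under 40% early, over 60% late), the transition state is central; the per cent of the stretch says where it lies on the way, which is another measure.

Do the two bonds change together or one after the other? The blind forecast that the two bonds would change together along the path is left without a verdict here.

How high is the saddle? The calculation gives a 22.1 kcal/mol barrier in electronic energy above the minimum at the reactant end of the path at ωB97M-V/def2-TZVP//B3LYP-D3(BJ)/def2-SVP in the gas phase. Beside it stands a 19.4 kcal/mol barrier in electronic energy above the minimum at the reactant end of the path at B3LYP-D3(BJ)/def2-SVP in the gas phase. The blind forecast of 21.0 kcal/mol for the barrier in electronic energy above the minimum at the reactant end of the path at B3LYP-D3(BJ)/def2-SVP in the gas phase proved 1.6 kcal/mol too high, which counts as a hit.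

As for the shape of the path, the blind forecast that the path would run in one stage holds: along the path the bonds change in one stage.

Back at C6, the bond to watch is C6-C9: 99% into the stretch of the path in which the bonds change, the electronic energy at B3LYP-D3(BJ)/def2-SVP in the gas phase stands at 3.5 kcal/mol above the minimum at the reactant end of the path; C6-C9 is 1.58 Å long (bond order 0.87), C6-C2 is 2.28 Å long (0.07).

At 99% of that stretch the path is not yet at its end: the energy there lies 5.2 kcal/mol above the minimum at the product end of the path.

The step has a reaction energy that comes to -1.7 kcal/mol in electronic energy between the minima at the two ends of the path at B3LYP-D3(BJ)/def2-SVP in the gas phase.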